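`CC(=O)N(C)[CH2:9][CH2:5][N+:1](C)(C)[O-:8]`

Start with the groups around the reacting atoms of the left-hand molecule, where a two-carbon chain, C9 and C5, links two nitrogens. C9 carries the nitrogen of an acetamide, and that amide nitrogen bears a methyl group of its own. C5 carries a dimethylamine oxide group through N1, with a formal plus on N1 and a formal minus on O8. H9 is one of the hydrogens on C9, the carbon next to the one that holds N1. The step as drawn is `CC(=O)N(C)[CH2:9][CH2:5][N+:1](C)(C)[O-:8]>>CC(=O)N(C)[CH:9]=[CH2:5].C[N:1](C)[OH:8]`. As drawn, from left to right, this step is a Cope elimination. The one molecule on the left is the amine oxide `CC(=O)N(C)[CH2:9][CH2:5][N+:1](C)(C)[O-:8]`. Two molecules stand on the right. The first, `[CH2:5]=[CH:9]N(C)C(C)=O`, is an enamide: the same acetamide, now with a vinyl group on its nitrogen, and C9 and C5 are the two vinyl carbons. The second, `C[N:1](C)[OH:8]`, is dimethylhydroxylamine, in which N1 keeps O8 and O8 carries the former H9. Reading across the arrow, two bonds are gone: H9-C9 breaks and C5-N1 breaks. One new bond appears, as H9-O8 forms. C9-C5 rises to a double bond. Both products are drawn uncharged, with the formal plus on N1 and the formal minus on O8 gone from the right-hand side. The class is one in which one molecule becomes two; geometries, harmonic frequencies and energies are all computed at B3LYP-D3(BJ)/def2-SVP in the gas phase; the two reaction energies told here are taken between the separate, relaxed molecules of the two sides, as the product side's energy less the reactant side's. For this step the calculation gives a reaction energy of 5.0 kcal/mol in electronic energy and of 1.0 kcal/mol with zero-point energy: its correction is -4.0 kcal/mol. Zero-point energy is what vibrations hold even at absolute zero; where one molecule splits, some of its vibrations turn into translation and rotation of the two parts, which takes from the product side's zero-point energy. Taking every class together, over 8,144 computed steps in which one molecule becomes two, none larger than 24 non-hydrogen atoms, the corrections have their median at -3.8 kcal/mol; -5.0 kcal/mol to -2.4 kcal/mol holds four in five; where no class is known, take 3.8 kcal/mol off the electronic reaction energy and keep a margin of 1.4 kcal/mol. Within the class, over 66 counted steps, the correction has its median at -4.0 kcal/mol; -4.3 kcal/mol to -3.6 kcal/mol holds four of five; this step's own correction lies inside that range. The class's rule gives a further step's reaction energy with zero-point energy as its electronic reaction energy less 4.0 kcal/mol, give or take 0.4 kcal/mol (how far that range reaches from its median); such a margin covers the correction alone and says nothing of how accurate either reaction energy is. For this step the coarser estimate is 1.2 kcal/mol, the computed value 1.0 kcal/mol: 0.2 kcal/mol away, inside the coarser rule's margin of 1.4 kcal/mol. With the class's median, 5.0 kcal/mol less 4.0 kcal/mol, the estimate for this step, 1.0 kcal/mol, meets the computed value to the tenth; here the class's rule comes nearer.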